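Look at what sits on the reacting atoms in this reaction: `[H]/[N:8]=[CH:4]/[CH2:3][C:2](C)(N)[OH:9]>>C[C:2](N)=[O:9].[NH2:8][CH:4]=[CH2:3]`. The steps of one class all share one pattern of changing bonds between the same elements; in this step a hydrogen-nitrogen bond forms, a carbon-carbon bond breaks, a hydrogen-oxygen bond breaks, a carbon-carbon single bond becomes a double bond, a carbon-oxygen single bond becomes a double bond and a carbon-nitrogen double bond becomes a single bond; the members are steps that start from one molecule, taken from a public data set and computed anew. For the class it counts which bonds change and which of them share an atom, nothing else in the molecule; no member has more than 10 non-hydrogen atoms. What do you have on the left? One open chain. C2 carries a methyl group, an amino group and the hydroxyl oxygen O9, which holds H9. Next to it stands C3, a methylene group, and C3 is joined to C4, which bears one hydrogen and a double bond to N8. N8 carries one hydrogen of its own. Which bonds change? The O9-H9 bond breaks and H9 ends up on N8, where the new N8-H9 bond forms. C2-C3 breaks, and that splits the chain in two. C2-O9 rises to a double bond, C3-C4 rises to a double bond and C4-N8 drops to a single bond. At the saddle point the reacting atoms H9, O9, C2, C3, C4 and N8 form a ring of six atoms. What comes out? Two molecules: acetamide, in which C2 now bears O9 as a carbonyl oxygen, and ethenamine, in which N8 now bears two hydrogens as an amino group on the new carbon-carbon double bond. Barriers from the minimum at the reactant end of the path, in electronic energy, in the gas phase, on geometries optimised at B3LYP-D3(BJ)/def2-SVP. +4.8 kcal/mol: by so much this step's barrier moves from B3LYP-D3(BJ)/def2-SVP, 24.3 kcal/mol, to ωB97M-V/def2-TZVP, 29.1 kcal/mol. Over 31 steps of the class, computed alike, that change has a median of +5.1 kcal/mol; its middle eight tenths run from +3.4 kcal/mol to +7.3 kcal/mol: this step lies inside that span. For a next step computed alike expect the barrier at ωB97M-V/def2-TZVP within 2.2 kcal/mol of its barrier at B3LYP-D3(BJ)/def2-SVP plus the class's median: of the steps counted, eight of ten or more bear that out. With nothing added this step's barriers at B3LYP-D3(BJ)/def2-SVP and at ωB97M-V/def2-TZVP lie 4.8 kcal/mol apart; adding the median gives 29.4 kcal/mol and leaves 0.3 kcal/mol: within the allowance. This step belongs to the 31 steps counted.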